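Which bonds have to change in `C[SiH:5](C)[C:4](c1ncco1)=[O:9]>>C[SiH:5](C)[O:9][C:4]c1ncco1`? Si5-O9 has to form and Si5-C4 has to break. As drawn, from left to right, this step is a 1,2-shift of silicon from carbon to oxygen in an acylsilane. What is the molecule on the left? C4 is a carbonyl carbon, double-bonded to O9, and it carries Si5 and a five-membered ring. That ring holds one nitrogen, one oxygen and three carbons. C4 is attached to the ring carbon that stands between the ring nitrogen and the ring oxygen. And what does Si5 bear? You find two methyl groups, one hydrogen and C4. Notice that O9 is bonded to C4 alone in this molecule. What is new on the right? Si5 now bears O9 in place of C4, and C4-O9 drops to a single bond. O9 stands between C4 and Si5. C4 is left bonded to O9 and to the ring carbon alone, with no hydrogen, and you see it drawn as a neutral carbene carbon. Counted from the reactant at its lowest located minimum: electronic energies, gas phase, geometries from B3LYP-D3(BJ)/def2-SVP throughout. -3.7 kcal/mol: by so much this step's barrier moves from B3LYP-D3(BJ)/def2-SVP, 38.7 kcal/mol, to B3LYP-D3(BJ)/def2-TZVP, 35.0 kcal/mol. Of its class 87 steps are computed alike: for them that move has a median of -3.6 kcal/mol, and eight of ten lie between -4.1 kcal/mol and -3.2 kcal/mol: this step lies inside that span. For a next step of this class computed alike, add the class's median to its barrier at B3LYP-D3(BJ)/def2-SVP and allow 0.5 kcal/mol either way for the barrier at B3LYP-D3(BJ)/def2-TZVP: eight of ten or more of the counted steps lay inside. With nothing added this step's barriers at B3LYP-D3(BJ)/def2-SVP and at B3LYP-D3(BJ)/def2-TZVP lie 3.7 kcal/mol apart; with the median added the sum reads 35.1 kcal/mol and misses by 0.1 kcal/mol: within the allowance. The 87 steps counted do not include this step.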